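How does `O=[S:4]1(=O)[CH2:6][C:1](c2ccccc2Cl)=[C:9](C(F)(F)F)[CH2:2]1>>O=[S:4]=O.FC(F)(F)[C:9]([C:1](c1ccccc1Cl)=[CH2:6])=[CH2:2]` run, how high is its barrier, and what does its transition state look like?

The forecaster thought at once of a single event in which the sulfone ring comes apart and both carbon-sulfur bonds stretch together. As drawn, from left to right, this step is a cheletropic loss of sulfur dioxide from a 3-sulfolene to a diene.

Let me walk you through the drawing, and take your time over it. The five-membered ring runs from S4 to C6, on to C1 and C9, then to C2 and back to S4. C1 carries the chlorophenyl group and C9 the trifluoromethyl group. Those two carbons share the ring double bond, and S4 bears two oxygens. Read the two ends of the reaction against each other and you see what has to change. C6-S4 and C2-S4 break, C6-C1 and C9-C2 each rise to a double bond, and C1-C9 drops to a single bond.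

Now follow the reasoning about the barrier. The forecaster reasoned that two strong carbon-sulfur bonds must stretch before the new pi bonds develop. It reasoned that this would take thermal energy. The forecaster expected the aryl group to conjugate with the developing diene. It concluded that the barrier should lie somewhat below that of the unsubstituted ring.

The same thinking reached the geometry. The forecaster expected C6-S4 to be a little longer than C2-S4 because it thought the aryl group on C1 should better support the partial cleavage, a premise that is probably mistaken, since that group sits on the middle carbon of the allyl unit left by breaking C6-S4 and is better placed to support breaking C2-S4. It reasoned that both bonds should stretch well beyond their resting lengths yet keep residual contact, so the transition state should sit in the middle of the path.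

Keep those guesses in mind, and let us turn to the calculation. The path has a single stage. Take the bonds to sulfur one at a time. The path shows C6-S4 measuring 1.83 Å at the reactant end of the path and C6-S4 measuring 2.23 Å at the transition state. The forecast of 2.44 Å for C6-S4 came out 0.21 Å too long. The bond on the other side shows C2-S4 measuring 1.84 Å at the reactant end of the path and C2-S4 measuring 2.39 Å at the transition state. The forecast of 2.32 Å for C2-S4 came out 0.07 Å too short, which counts as a hit. Side by side, C6-S4 at the transition state, 2.23 Å, is shorter than C2-S4, 2.39 Å. The guess that C6-S4 would be the longer bond did not hold.

There is a second way to follow a bond. By bond order is meant the Wiberg bond order in the IAO basis, by charge the IAO charge, at B3LYP-D3(BJ)/def2-SVP. The two bonds to sulfur show a bond order of 0.39 for C6-S4 at the transition state and a bond order of 0.31 for C2-S4. The carbon chain carries a bond order of 1.34 for C6-C1, a bond order of 1.40 for C9-C2 and a bond order of 1.40 for C1-C9. How far have the bonds to sulfur come? C6-S4 has made 50% of its change in bond order, and C2-S4 has made 58% of its change in bond order. The two breaking bonds have made 54% of their change in bond order on average. The blind forecast that the transition state would be central holds: the transition state is central.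

So far we have talked only of geometry, and the last thing to settle is energy. Energies are given in electronic energy at ωB97X-D/def2-TZVP//B3LYP-D3(BJ)/def2-SVP in the gas phase, unless something else is named, and a barrier is counted from the reactant at its lowest located minimum. Start with the two ends of the reaction, where the calculation has a reaction energy in electronic energy between the separate, relaxed molecules of the two sides at ωB97X-D/def2-TZVP//B3LYP-D3(BJ)/def2-SVP in the gas phase that comes to 17.9 kcal/mol. Then comes the saddle point. For the climb to it the calculation gives a barrier in electronic energy above the reactant at its lowest located minimum at ωB97X-D/def2-TZVP//B3LYP-D3(BJ)/def2-SVP in the gas phase that comes to 35.5 kcal/mol. The blind forecast of 32.0 kcal/mol for the barrier in electronic energy above the reactant at its lowest located minimum at ωB97X-D/def2-TZVP//B3LYP-D3(BJ)/def2-SVP in the gas phase came out 3.5 kcal/mol too low.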